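The bonds to be made in `[cH:1]1[cH:6][cH:11][n:3][n:9][cH:2]1.C[C:5](C(F)(F)F)=[CH2:4]>>C[C@:5]1(C(F)(F)F)[C@H:2]2[CH:1]=[CH:6][C@H:11]([N:3]=[N:9]2)[CH2:4]1` are C11-C4 and C2-C5, and none has to be broken outright. As drawn, from left to right, this step is a Diels-Alder reaction of an azine with an alkene. On the left stands pyridazine, a six-membered ring of four carbon atoms and the adjacent nitrogen atoms N3 and N9: C2 is bonded to N9, C11 to N3, and C1 and C6 link those two carbons. Each of C1, C2, C6 and C11 carries one hydrogen. In the alkene, C4 is a methylene end doubly bonded to C5, and C5 bears a methyl group and a trifluoromethyl group. On the right stands one bicyclic molecule, with C2 and C11 as bridgeheads joined by three bridges of two atoms each: C1 and C6, N9 and N3, C5 and C4. C4-C5 drops to a single bond. C11-N3, N9-C2, C6-C11 and C1-C2 each drop to a single bond. N3-N9 rises to a double bond, and C1-C6 rises to a double bond. The new bonds join the bridgehead C2 to the carbon with the methyl and trifluoromethyl groups, and the bridgehead C11 to the methylene carbon C4. As drawn, the product has three stereocentres: C2, C5 and C11. A reaction energy is the difference between the separate, relaxed molecules of the two sides; both levels are run on one set of geometries, from B3LYP-D3(BJ)/def2-SVP; all energies are electronic energies in the gas phase. This step's reaction energy reads -8.1 kcal/mol at B3LYP-D3(BJ)/def2-SVP and -12.0 kcal/mol at ωB97M-V/def2-TZVP, a shift of -3.9 kcal/mol. Within the class, over 586 counted steps, the same change of level shifts the reaction energy by -3.8 kcal/mol in the median, by -5.1 kcal/mol to -2.7 kcal/mol in eight of ten; this step, one of those counted, lies inside that span. On a further step of the class, take 3.8 kcal/mol off the value at B3LYP-D3(BJ)/def2-SVP, and the result estimates that step's reaction energy at ωB97M-V/def2-TZVP, give or take 1.3 kcal/mol, as far as that span reaches from the median; that margin is on the change of level alone. Worked on this step, -8.1 kcal/mol less 3.8 kcal/mol makes -11.9 kcal/mol; the calculation at ωB97M-V/def2-TZVP has -12.0 kcal/mol; the difference, 0.1 kcal/mol, is inside the margin.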